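From `C[C:9]#[N+:7][CH2-:6].N#CC[N:2]=[CH2:5]>>C[C:9]1=[N:7][CH2:6][N:2](CC#N)[CH2:5]1`, the bonds to be made are C9-C5 and C6-N2, and the double bond C5-N2 drops to a single bond.

The step drawn here, read from left to right, is a 1,3-dipolar cycloaddition of a nitrile ylide to an imine.

The left side holds two molecules. One is the nitrile ylide: C9 bears a methyl group and shares a triple bond with N7, N7 carries a formal positive charge and is bonded to C6, and C6, a methylene end with two hydrogens, carries a formal negative charge. The other is the imine: C5 is a methylene end with two hydrogens, and N2 bears a cyanomethyl group. The right side holds one neutral molecule, a five-membered ring of C9, N7, C6, N2 and C5. In this ring C9 and N7 share a double bond, and N2 has three single bonds, to C5, to C6 and to the cyanomethyl group.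

A reaction energy is the difference between the separate, relaxed molecules of the two sides; all energies are electronic energies in the gas phase; only the level of the energy changes: the geometries are those of B3LYP-D3(BJ)/def2-SVP.

This step's reaction energy is -66.3 kcal/mol at B3LYP-D3(BJ)/def2-SVP and -71.3 kcal/mol at ωB97M-V/def2-TZVP; that is a shift of -5.0 kcal/mol.

Over 45 counted steps of this class, the shift has its median at -4.8 kcal/mol; -5.6 kcal/mol to -3.9 kcal/mol holds eight of ten; this step is among those counted and lies inside that span.

Given a further step of the class, the class's rule gives its reaction energy at ωB97M-V/def2-TZVP as the one at B3LYP-D3(BJ)/def2-SVP less 4.8 kcal/mol, usually to within 0.9 kcal/mol, as far as that span reaches from the median; such a margin covers the move from one level to the other and says nothing of the error left at the second.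

Applied to this step, the rule turns -66.3 kcal/mol into -71.1 kcal/mol (less 4.8 kcal/mol); the value computed at ωB97M-V/def2-TZVP is -71.3 kcal/mol, a gap of 0.2 kcal/mol, inside the margin.

How often such an estimate holds was counted on some computed cases of the class; for further cases it may hold less often.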